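The step joins two molecules: `CO[C:9]1=[CH:8][CH:1]=[CH:4]C1.c1coc(C[CH:2]=[O:7])n1>>CO[C@:9]12C[C@H:4]([CH:1]=[CH:8]1)[O:7][C@H:2]2Cc1ncco1`. In the five-membered carbon ring of the diene `CO[C:9]1=[CH:8][CH:1]=[CH:4]C1`, C9 carries a methoxy group and a methylene group links C4 back to C9. The double bonds C9-C8 and C1-C4 stand on either side of C8-C1. In the second molecule, `[O:7]=[CH:2]Cc1ncco1`, C2 is the aldehyde carbon, doubly bonded to O7, and next to it sits a methylene group that leads to an oxazole ring.

Two bonds form, C9-C2 and C4-O7. C9-C8, C1-C4 and C2-O7 each drop to a single bond, and C8-C1 rises to a double bond. The methoxy group thus stays on a carbon that gains a new carbon neighbour, while the aldehyde oxygen ends up on the far end of the diene. The step drawn here, read from left to right, is a hetero-Diels-Alder reaction of a diene with a heterodienophile. At the saddle point, which is exo, the reacting atoms C9, C8, C1, C4, O7 and C2 form a ring of six atoms.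

The saddle point and the minima on both sides were optimised at B3LYP-D3(BJ)/def2-SVP in the gas phase, and every other level here is a single point on those geometries. What does each of those levels do to the barrier, and how high is the barrier at each?

The setting, unless another is named: electronic energy, B3LYP-D3(BJ)/def2-SVP, the gas phase, with a barrier measured from the separated molecules.

The first single point differs from the reference in the basis set alone: with B3LYP-D3(BJ)/def2-SVP as the reference, B3LYP-D3(BJ)/6-31G(d)//B3LYP-D3(BJ)/def2-SVP gives a barrier, counted from the separated molecules, that is 1.1 kcal/mol lower, in electronic energy in the gas phase. The second keeps that basis set and takes another density functional: with B3LYP-D3(BJ)/def2-SVP as the reference, M06-2X/6-31G(d)//B3LYP-D3(BJ)/def2-SVP moves the barrier, counted from the separated molecules, by no more than 0.2 kcal/mol, in electronic energy in the gas phase: the two values count as about the same. The third differs from the reference in both density functional and basis set: with B3LYP-D3(BJ)/def2-SVP as the reference, PBE0-D3(BJ)/def2-TZVP//B3LYP-D3(BJ)/def2-SVP moves the barrier, counted from the separated molecules, by no more than 1.0 kcal/mol, in electronic energy in the gas phase: the two values count as about the same. The fourth also differs in both: with B3LYP-D3(BJ)/def2-SVP as the reference, ωB97X-D/6-311+G(d,p)//B3LYP-D3(BJ)/def2-SVP gives a barrier, counted from the separated molecules, that is 4.8 kcal/mol higher, in electronic energy in the gas phase.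

And the barriers themselves? For this saddle point, the barrier in electronic energy above the separated molecules in the gas phase, always with the saddle point and the minima on both sides as optimised at B3LYP-D3(BJ)/def2-SVP, comes to 17.2 kcal/mol at B3LYP-D3(BJ)/def2-SVP, 16.1 kcal/mol at B3LYP-D3(BJ)/6-31G(d), 17.4 kcal/mol at M06-2X/6-31G(d), 18.2 kcal/mol at PBE0-D3(BJ)/def2-TZVP and 22.0 kcal/mol at ωB97X-D/6-311+G(d,p).

The two ends of the step remain: how do they lie relative to each other at each level? The level of the geometries has a reaction energy of -6.9 kcal/mol between the separate, relaxed molecules of the two sides, in electronic energy at B3LYP-D3(BJ)/def2-SVP in the gas phase. The first single point yields a reaction energy of -8.2 kcal/mol between the separate, relaxed molecules of the two sides, in electronic energy at B3LYP-D3(BJ)/6-31G(d)//B3LYP-D3(BJ)/def2-SVP in the gas phase. The second yields a reaction energy of -14.3 kcal/mol between the separate, relaxed molecules of the two sides, in electronic energy at M06-2X/6-31G(d)//B3LYP-D3(BJ)/def2-SVP in the gas phase. The third yields a reaction energy of -9.7 kcal/mol between the separate, relaxed molecules of the two sides, in electronic energy at PBE0-D3(BJ)/def2-TZVP//B3LYP-D3(BJ)/def2-SVP in the gas phase. The fourth yields a reaction energy of -7.6 kcal/mol between the separate, relaxed molecules of the two sides, in electronic energy at ωB97X-D/6-311+G(d,p)//B3LYP-D3(BJ)/def2-SVP in the gas phase.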